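`C/[C:8](C1OCCO1)=[S+:7]\[O-:9].O=C[CH:3]=[CH2:6]>>C[C@:8]1(C2OCCO2)[S:7][O:9][C@H:3](C=O)[CH2:6]1`

`C/[C:8](C1OCCO1)=[S+:7]\[O-:9].C[CH:3]=[CH2:6]>>C[C@@:8]1(C2OCCO2)[S:7][O:9][C@@H:3](C)[CH2:6]1`

Read from left to right, both reactions drawn here are of one class: each is a 1,3-dipolar cycloaddition of a sulfine (a thiocarbonyl oxide) to an alkene.

One group is the whole difference between these two drawings: the formyl member has a formyl group on C3 of the alkene, and the methyl member has a methyl group there. The alkene is propenal in the formyl member and propene in the methyl member. In each, C3 carries one hydrogen and C6 is the bare methylene end. The sulfine is the same molecule in both. Its C8 carries a methyl group and a dioxolane ring, joined through the ring carbon between the two ring oxygens. C8 is double-bonded to S7, which carries a positive formal charge and holds O9, with a negative formal charge. Two bonds form in each reaction: C8-C6 and O9-C3. None breaks as drawn. C8-S7 drops to a single bond, and C6-C3 drops to a single bond. The changed group stands directly on a reacting atom: C3 takes up the new bond to O9. Each product is a neutral five-membered ring, an oxathiolane, running S7, O9, C3, C6, C8. It has the methyl group and the dioxolane ring on C8, and the formyl or methyl group on C3.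

One set of geometries, from B3LYP-D3(BJ)/def2-SVP, serves both levels; either member's barrier starts from the separated molecules; the kind of energy and the medium stay the same throughout: electronic energy, in the gas phase; no lower barrier is named where the two lie within 1.0 kcal/mol.

The formyl member's barrier stands at 8.5 kcal/mol and the methyl member's at 11.1 kcal/mol at B3LYP-D3(BJ)/def2-SVP; the formyl member's is the lower by 2.6 kcal/mol.

At ωB97M-V/def2-TZVP, the formyl member has a barrier of 21.0 kcal/mol and the methyl member one of 21.9 kcal/mol: 0.9 kcal/mol apart, and so too close to call.

Between B3LYP-D3(BJ)/def2-SVP and ωB97M-V/def2-TZVP the two barriers move by +12.5 kcal/mol (the formyl member) and +10.8 kcal/mol (the methyl member); the gap, the methyl member's barrier less the formyl member's, goes from +2.6 kcal/mol to +0.9 kcal/mol: a move of 1.7 kcal/mol.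

Among 436 counted pairs that 356 reactions of the class form, the sizes of the moves have these medians: 11.6 kcal/mol for a barrier, 0.7 kcal/mol for a gap; for eight of ten gaps the move is 1.1 kcal/mol or less; 297 of the pairs have a gap that is called at B3LYP-D3(BJ)/def2-SVP: at ωB97M-V/def2-TZVP the order is kept in 249 of these, turned round in none and too close to call in 48; this pair is one of those counted.

For a further pair of this class, what the gap is at B3LYP-D3(BJ)/def2-SVP serves as the estimate at ωB97M-V/def2-TZVP, and eight of ten stay within 1.1 kcal/mol of that; against a gap's 0.7 kcal/mol, a barrier's own median move is 11.6 kcal/mol: twice as much or more; none of these numbers says how accurate either level is.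

With 1.7 kcal/mol, the move of this pair's gap lies beyond the allowance of 1.1 kcal/mol; and the order that is called at B3LYP-D3(BJ)/def2-SVP cannot be called at ωB97M-V/def2-TZVP.

How often such an estimate holds was counted on some computed cases of the class; for further cases it may hold less often.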